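The alkene `CC(C)[C:2]1=[CH:7]CCC1` carries an isopropyl group on C2, while C7 at the other end of the double bond bears one hydrogen, and both carbons stand in a five-membered ring. The azide `C[N:8]=[N+:6]=[N-:3]` has a methyl group on N8, and N3 at the other end has no group. The step as drawn is `C[N:8]=[N+:6]=[N-:3].CC(C)[C:2]1=[CH:7]CCC1>>CC(C)[C@@:2]12CCC[C@@H:7]1[N:8](C)[N:6]=[N:3]2`. Two bonds form, N8-C7 and N3-C2.

The step drawn here, read from left to right, is a 1,3-dipolar cycloaddition of an azide to an alkene.

The forecaster reasoned that neither partner carried a strongly polarizing group. It reasoned that the barrier would come mostly from the distortion needed to bend the azide and pyramidalize the alkene carbons. The forecaster thought the alkyl group on the alkene should help the orbital interaction slightly. It judged that the isopropyl group at C2 would cost more than that gain. The forecaster expected the five-membered ring to ease the pyramidalization a little. The forecaster argued that one carbon-carbon pi bond and the azide's pi system would be traded for two new single bonds to nitrogen. It expected that trade to release energy. It expected the fused rings and the carbon bearing the isopropyl group to take some of that back.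

How high is the climb? The setting, unless another is named: electronic energy, ωB97M-V/def2-TZVP//B3LYP-D3(BJ)/def2-SVP, the gas phase, with a barrier measured from the separated molecules. The calculation gives a 19.8 kcal/mol barrier in electronic energy above the separated molecules at ωB97M-V/def2-TZVP//B3LYP-D3(BJ)/def2-SVP in the gas phase. The blind forecast of 23.0 kcal/mol for the barrier in electronic energy above the separated molecules at ωB97M-V/def2-TZVP//B3LYP-D3(BJ)/def2-SVP in the gas phase lies 3.2 kcal/mol over the calculated value.

With zero-point energy the figure becomes a 20.8 kcal/mol barrier in electronic energy with zero-point energy above the separated molecules at ωB97M-V/def2-TZVP//B3LYP-D3(BJ)/def2-SVP in the gas phase. The enthalpy of activation is the heat content of the saddle point minus that of the separated molecules. Enthalpy comes to a 20.2 kcal/mol barrier in enthalpy above the separated molecules at ωB97M-V/def2-TZVP//B3LYP-D3(BJ)/def2-SVP in the gas phase. Free energy brings a 33.9 kcal/mol barrier in free energy (harmonic, 1 atm) above the separated molecules at ωB97M-V/def2-TZVP//B3LYP-D3(BJ)/def2-SVP in the gas phase. A separate treatment of the low modes gives a 34.2 kcal/mol barrier in free energy (low modes after Grimme, 1 atm) above the separated molecules at ωB97M-V/def2-TZVP//B3LYP-D3(BJ)/def2-SVP in the gas phase. A change of standard state on top of that leads to a 32.3 kcal/mol barrier in free energy (low modes after Grimme, 1 M) above the separated molecules at ωB97M-V/def2-TZVP//B3LYP-D3(BJ)/def2-SVP in the gas phase.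

Now the same structures at other levels. Keeping the structures of the saddle point and of the minima on both sides as B3LYP-D3(BJ)/def2-SVP gave them, the barrier in electronic energy above the separated molecules in the gas phase is 13.3 kcal/mol at B3LYP-D3(BJ)/def2-SVP, 17.8 kcal/mol at B3LYP-D3(BJ)/def2-TZVP, 18.4 kcal/mol at M06-2X/6-311+G(d,p), 17.7 kcal/mol at PBE0-D3(BJ)/def2-TZVP and 19.8 kcal/mol at ωB97M-V/def2-TZVP.

Solvent comes last. At B3LYP-D3(BJ)/def2-SVP, in electronic energy, a conductor-like polarizable continuum model of acetonitrile in place of the gas phase raises the barrier, counted from the separated molecules, by 1.4 kcal/mol. Going over to the other solvent, at B3LYP-D3(BJ)/def2-SVP, in electronic energy, the SMD (solvation model based on density) continuum model of toluene in place of the gas phase moves the barrier, counted from the separated molecules, by 0.0 kcal/mol: the two values count as about the same.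

Where does the step lead? The path ends with a reaction energy of -30.9 kcal/mol in electronic energy between the minima at the two ends of the path at ωB97M-V/def2-TZVP//B3LYP-D3(BJ)/def2-SVP in the gas phase. The blind forecast of -32.0 kcal/mol for the reaction energy in electronic energy between the separate, relaxed molecules of the two sides at ωB97M-V/def2-TZVP//B3LYP-D3(BJ)/def2-SVP in the gas phase lies 3.5 kcal/mol over the calculated value.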